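Take `C=[C:3]([O:6]C)/[CH:9]=[CH:5]\C(C)C>>C=[C:3]=[CH:9][CH:5](C(C)C)[O:6]C`: C5-O6 forms and C3-O6 breaks. In this step, as in every member of its class, a carbon-oxygen bond forms, a carbon-oxygen bond breaks, a carbon-carbon single bond becomes a double bond and a carbon-carbon double bond becomes a single bond; the members are steps that start from one molecule, all from two public data sets and recomputed here. Membership goes by the changing bonds and by which of them share an atom, not by what else the molecule bears; the largest member has 10 non-hydrogen atoms. The reactant is an open carbon chain with an enol ether at one end. C3 carries a double bond to a methylene end, the methoxy oxygen O6, and a single bond to C9. C9 has one hydrogen and a double bond to C5. C5 carries one hydrogen and the isopropyl group, and the drawing places the isopropyl group and C3 cis across the C9-C5 double bond. O6 bears a methyl group and, in the reactant, has C3 as its other neighbour, while C5 has no oxygen on it. In this step C9-C5 drops to a single bond and C3-C9 rises to a double bond. At the saddle point the reacting atoms C3, C9, C5 and O6 form a ring of four atoms. The product is an allene with C3 as its middle carbon: C3 now has double bonds to the methylene end and to C9, and it bears neither oxygen nor hydrogen. C5 now bears the methoxy group, its hydrogen, the isopropyl group and C9, all by single bonds. B3LYP-D3(BJ)/def2-SVP for energies, geometries and harmonic frequencies alike, an ideal gas at 298.15 K and 1 atm; in this class one molecule passes through the saddle point, and barriers count from the minimum at the reactant end of the path. Zero-point energy, thermal enthalpy and entropy all change on the way up; the first two changes, and minus the temperature times the third, make the electronic barrier a free energy of activation. In electronic energy the barrier is 79.7 kcal/mol, in free energy 76.0 kcal/mol: this step's correction comes to -3.7 kcal/mol. One molecule keeps its translation and nearly all its rotation: the entropy term alone comes to -0.1 kcal/mol. -2.2 kcal/mol is the median correction over 284 of the class's steps, and -3.3 kcal/mol to -0.7 kcal/mol holds four in five of them; the step told here lies under that range. On a further step of the class take 2.2 kcal/mol off the electronic barrier and keep a margin of 1.5 kcal/mol: that held in at least four of five counted steps. Tried on this step: 79.7 kcal/mol with 2.2 kcal/mol taken off comes to 77.5 kcal/mol; the calculation gives 76.0 kcal/mol: 1.5 kcal/mol off, inside the margin; the margin is the greater distance from the median to an end of the range, so a step past the end nearer the median may still fall inside it.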